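Student: How high is the barrier for this step, and how far does the number differ from one level of theory to another?

Tutor: Let us start with the drawing, `Cc1cccc[c:9]1[O:5][C:8](C)=[S:6]>>Cc1cccc[c:9]1[S:6][C:8](C)=[O:5]`, and see which groups sit where. On the left, C9 belongs to a six-membered carbon ring, and the ring carbon next to C9 carries a methyl group. O5 links C9 to C8. C8 carries a methyl group of its own and a double bond to S6. On the right, C9 is bonded to S6, and C8 carries its double bond to O5.

Now compare the two sides. C9-S6 forms and C9-O5 breaks in the same step. O5-C8 rises to a double bond, and C8-S6 drops to a single bond.

The step drawn here, read from left to right, is a 1,3 shift of an aryl group from oxygen to sulfur in O-aryl thiono compounds.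

So there are two questions to put. How high does the saddle point between these structures lie? And what does each level of theory give for that height and for the energy of the whole step?

The saddle point and the minima on both sides were optimised at B3LYP-D3(BJ)/def2-SVP, and every other level we meet is a single point on those geometries. Before any energy appears, unless the sentence names something else, read every energy as electronic energy at B3LYP-D3(BJ)/def2-SVP in the gas phase and every barrier as measured from the reactant at its lowest located minimum.

For the climb from the left side to the saddle point, the calculation has a 41.9 kcal/mol barrier in electronic energy above the reactant at its lowest located minimum at B3LYP-D3(BJ)/def2-SVP in the gas phase. The step as a whole comes with a reaction energy of -10.5 kcal/mol in electronic energy between the reactant and the product, each at its lowest located minimum at B3LYP-D3(BJ)/def2-SVP in the gas phase.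

Begin the comparison with a level that differs from the geometry's own in its functional and in its basis set. There the climb comes to a 46.4 kcal/mol barrier in electronic energy above the reactant at its lowest located minimum at M06-2X/6-311+G(d,p)//B3LYP-D3(BJ)/def2-SVP in the gas phase. The two ends of the step are separated by a reaction energy of -10.2 kcal/mol in electronic energy between the reactant and the product, each at its lowest located minimum at M06-2X/6-311+G(d,p)//B3LYP-D3(BJ)/def2-SVP in the gas phase. With B3LYP-D3(BJ)/def2-SVP as the reference, M06-2X/6-311+G(d,p)//B3LYP-D3(BJ)/def2-SVP gives a barrier, counted from the reactant at its lowest located minimum, that is 4.5 kcal/mol higher, in electronic energy in the gas phase.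

The next level keeps the basis set of the geometry's own level and differs in its functional. This single point yields a 46.6 kcal/mol barrier in electronic energy above the reactant at its lowest located minimum at ωB97X-D/def2-SVP//B3LYP-D3(BJ)/def2-SVP in the gas phase. For the whole step it yields a reaction energy of -9.7 kcal/mol in electronic energy between the reactant and the product, each at its lowest located minimum at ωB97X-D/def2-SVP//B3LYP-D3(BJ)/def2-SVP in the gas phase. With B3LYP-D3(BJ)/def2-SVP as the reference, ωB97X-D/def2-SVP//B3LYP-D3(BJ)/def2-SVP gives a barrier, counted from the reactant at its lowest located minimum, that is 4.7 kcal/mol higher, in electronic energy in the gas phase.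

The last level keeps that functional and differs in its basis set. With it comes a 44.8 kcal/mol barrier in electronic energy above the reactant at its lowest located minimum at ωB97X-D/def2-TZVP//B3LYP-D3(BJ)/def2-SVP in the gas phase. The step as a whole now stands at a reaction energy of -12.0 kcal/mol in electronic energy between the reactant and the product, each at its lowest located minimum at ωB97X-D/def2-TZVP//B3LYP-D3(BJ)/def2-SVP in the gas phase. With B3LYP-D3(BJ)/def2-SVP as the reference, ωB97X-D/def2-TZVP//B3LYP-D3(BJ)/def2-SVP gives a barrier, counted from the reactant at its lowest located minimum, that is 2.9 kcal/mol higher, in electronic energy in the gas phase.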